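`c1cc[cH:1][c:9]([c:7]1[O:8]CC(=O)c1ccc(nc1)Cl)-[c:3]1[c:10]2[cH:5]cccc2cn[cH:2]1`

Start with what flanks the bond C9-C3: a benzene ring on one end, an isoquinoline on the other, and on the benzene ring an ether oxygen, O8, that leads through a methylene to a ketone and then to a chloropyridine ring. Here is the whole molecule: `c1cc[cH:1][c:9]([c:7]1[O:8]CC(=O)c1ccc(nc1)Cl)-[c:3]1[c:10]2[cH:5]cccc2cn[cH:2]1`. No bond forms or breaks: this is a turn about the bond between two aromatic rings, through the plane. Keep your eye on the ring atoms around that bond, and on the ether chain that travels with C7. Both energies and geometries stem from OrbMol v2, which is a neural network potential. Now let the drawing set your questions, and take them in turn. Which atoms stand guard at the axis? Of the four atoms beside the axis, C10 belongs to a fused ring, C2 bears a hydrogen, C7 bears an ether oxygen and C1 bears a hydrogen. Which way through did the path go, and who meets whom? Going through the plane brings C7 past C2 and C1 past C10. How far does the axis turn on the way? The twist about C9-C3 reads 7° at the saddle, against about 65° in the first minimum and about 65° in the second minimum, and the torsion C7-C9-C3-C10 measures 167° at the transition state. Does the ether oxygen meet a hydrogen of the isoquinoline? Where C7 passes C2, O8···H2 closes to 2.01 Å in the transition structure. And what happens on the opposite edge, where a benzene hydrogen faces the fused ring? Where C1 passes C10, H1···H5 closes to 1.70 Å at the saddle point. Does the frame give way to ease the passage? C9-C3 passes from 1.49 Å through 1.50 Å in the transition structure to 1.49 Å, and the angle C1-C9-C3 goes from 121° through 122° in the transition state to 121°. The potential was built to copy ωB97M-V with def2-TZVPD. Now turn from shape to energy, and ask what the whole passage costs you. The scale is gas-phase electronic energy, from the first minimum. You pay a climb of 19.3 kcal/mol to the saddle point. The path started from one initial conformer. And where does the path end? The second minimum sits 1.3 kcal/mol above the first. That leaves 18.0 kcal/mol for the reverse step. A second flat form, C7 beside C10, was left out.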